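Bonds to make and break: in `CC(C)[c:5]1[c:10]([O:11][CH2:9][CH:6]=[CH2:2])cc[cH:7][cH:1]1>>CC(C)[C@@:5]1([CH2:2][CH:6]=[CH2:9])[C:10](=[O:11])C=C[CH:7]=[CH:1]1`, C5-C2 has to form and O11-C9 has to break. Reading the labels, O11 stands on ring carbon C10 and carries the allyl chain through C9, with C6 in the middle and the terminal methylene C2 at its end. C5 is the ring neighbour of C10 and bears the isopropyl group. The chain lets go of oxygen at one end and attaches to the ring by its other end. The isopropyl group stays on C5, which ends up with four carbon neighbours.

The rest of the drawing has to be rewritten as well. C10-O11 rises to a double bond and C5-C10 drops to a single bond. In the chain, C9-C6 rises to a double bond and C6-C2 drops to a single bond. In the ring, C1-C5 drops to a single bond and C7-C1 rises to a double bond.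

As drawn, from left to right, this step is a Claisen-type [3,3]-sigmatropic rearrangement of an allyl vinyl or allyl aryl ether, sulfide or amine.

The saddle point and the minima on both sides were optimised at B3LYP-D3(BJ)/def2-SVP for the gas phase; every other level in these notes is a single point on those geometries. At the saddle point, six of the labelled atoms form a ring with a boat shape, lying roughly as in the boat form of cyclohexane. A bond that changes lies outside that ring.

Open questions: how high is the barrier at the level of the geometry? How far does the number differ at each other level, and in which direction? What happens to the reaction energy?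

For the numbers below, unless something else is named, an energy here is an electronic energy at B3LYP-D3(BJ)/def2-SVP in the gas phase and a barrier is counted from the reactant at its lowest located minimum.

Shifts come first, with the basis set as the opening change: set against B3LYP-D3(BJ)/def2-SVP, B3LYP-D3(BJ)/def2-TZVP//B3LYP-D3(BJ)/def2-SVP lowers the barrier, counted from the reactant at its lowest located minimum, by 2.6 kcal/mol; both barriers are in electronic energy in the gas phase. Now a second functional on the original basis set: set against B3LYP-D3(BJ)/def2-SVP, PBE0-D3(BJ)/def2-SVP//B3LYP-D3(BJ)/def2-SVP raises the barrier, counted from the reactant at its lowest located minimum, by 4.3 kcal/mol; both barriers are in electronic energy in the gas phase. A third functional comes next: set against B3LYP-D3(BJ)/def2-SVP, ωB97X-D/def2-SVP//B3LYP-D3(BJ)/def2-SVP raises the barrier, counted from the reactant at its lowest located minimum, by 8.8 kcal/mol; both barriers are in electronic energy in the gas phase. That leaves the final pairing: set against B3LYP-D3(BJ)/def2-SVP, ωB97X-D/def2-TZVP//B3LYP-D3(BJ)/def2-SVP raises the barrier, counted from the reactant at its lowest located minimum, by 6.3 kcal/mol; both barriers are in electronic energy in the gas phase.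

Now the barriers themselves, levels in the same sequence: with the saddle point and the minima on both sides kept as optimised at B3LYP-D3(BJ)/def2-SVP, the barrier in electronic energy above the reactant at its lowest located minimum in the gas phase comes to 38.2 kcal/mol at B3LYP-D3(BJ)/def2-SVP, 35.6 kcal/mol at B3LYP-D3(BJ)/def2-TZVP, 42.5 kcal/mol at PBE0-D3(BJ)/def2-SVP, 47.0 kcal/mol at ωB97X-D/def2-SVP and 44.5 kcal/mol at ωB97X-D/def2-TZVP.

Then the far end of the path, the product `C=CC[C@@]1(C(C)C)C=CC=CC1=O` set against the reactant `C=CCOc1ccccc1C(C)C`. The starting point is a reaction energy of 12.7 kcal/mol at B3LYP-D3(BJ)/def2-SVP in the gas phase, in electronic energy, between the reactant and the product, each at its lowest located minimum. Changing the basis set brings a reaction energy of 11.1 kcal/mol at B3LYP-D3(BJ)/def2-TZVP//B3LYP-D3(BJ)/def2-SVP in the gas phase, in electronic energy, between the reactant and the product, each at its lowest located minimum. The second functional brings a reaction energy of 12.6 kcal/mol at PBE0-D3(BJ)/def2-SVP//B3LYP-D3(BJ)/def2-SVP in the gas phase, in electronic energy, between the reactant and the product, each at its lowest located minimum. The third brings a reaction energy of 11.3 kcal/mol at ωB97X-D/def2-SVP//B3LYP-D3(BJ)/def2-SVP in the gas phase, in electronic energy, between the reactant and the product, each at its lowest located minimum. The final pairing brings a reaction energy of 9.7 kcal/mol at ωB97X-D/def2-TZVP//B3LYP-D3(BJ)/def2-SVP in the gas phase, in electronic energy, between the reactant and the product, each at its lowest located minimum.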